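What do people mean by "the barrier" of a step like this one, when several numbers can be quoted for it?

Start with what the drawing carries: `c1coc([C@H:10]2[C@H:5]3[CH:1]=[CH:7][C@H:11]([CH:2]=[CH:9]3)[CH2:3]2)c1>>[cH:7]1[cH:1][cH:5][cH:9][cH:2][cH:11]1.c1coc([CH:10]=[CH2:3])c1`. C10 bears the furan ring and is bonded to the bridgehead carbon C5. C3 is a methylene carbon that links C10 to the other bridgehead carbon, C11. Between the bridgeheads run two bridges with one double bond each: C1 and C7 share one, C2 and C9 the other.

Now read the drawing from left to right. C5-C10 breaks and C11-C3 breaks. C3-C10 rises to a double bond, and that new double bond stands directly on the furan ring. The carbons C5, C1, C7, C11, C2 and C9 end up as benzene. The step drawn here, read from left to right, is a retro-Diels-Alder loss of an alkene from a bicyclooctadiene to an arene.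

So there is a saddle point between these two ends, and your question comes down to a few smaller ones. How high is it? Which energy are we talking about, and counted from where? What happens to the number when the method for the energy changes and the structures do not?

We need a convention before any energy can be quoted. Unless something else is named, an energy here is an electronic energy at ωB97M-V/def2-TZVP on geometries from B3LYP-D3(BJ)/def2-SVP in the gas phase, and a barrier is counted from the reactant at its lowest located minimum. On that convention, the step faces a 32.4 kcal/mol barrier in electronic energy above the reactant at its lowest located minimum at ωB97M-V/def2-TZVP//B3LYP-D3(BJ)/def2-SVP in the gas phase.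

That is one correct answer for this saddle point, and others sit beside it. Let us hold the structures still and vary only the method behind the energy. Keeping the structures of the saddle point and of the minima on both sides as B3LYP-D3(BJ)/def2-SVP gave them, the barrier in electronic energy above the reactant at its lowest located minimum in the gas phase is 23.1 kcal/mol at B3LYP-D3(BJ)/def2-SVP, 23.0 kcal/mol at B3LYP-D3(BJ)/6-31G(d), 33.1 kcal/mol at ωB97X-D/def2-SVP, 31.5 kcal/mol at ωB97X-D/def2-TZVP and 32.4 kcal/mol at ωB97M-V/def2-TZVP.

Each of these can be set against the level that produced the geometry. For the change of basis set within the same functional, in electronic energy in the gas phase, the change from B3LYP-D3(BJ)/def2-SVP to B3LYP-D3(BJ)/6-31G(d)//B3LYP-D3(BJ)/def2-SVP moves the barrier, counted from the reactant at its lowest located minimum, by 0.1 kcal/mol, which counts as about the same. For the change of functional, in electronic energy in the gas phase, the change from B3LYP-D3(BJ)/def2-SVP to ωB97X-D/def2-SVP//B3LYP-D3(BJ)/def2-SVP raises the barrier, counted from the reactant at its lowest located minimum, by 10.0 kcal/mol. For the change of functional and basis set in one move, in electronic energy in the gas phase, the change from B3LYP-D3(BJ)/def2-SVP to ωB97X-D/def2-TZVP//B3LYP-D3(BJ)/def2-SVP raises the barrier, counted from the reactant at its lowest located minimum, by 8.4 kcal/mol.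

Finally, where does the step lead? Beyond the saddle point stand `c1ccccc1` and `C=Cc1ccco1`.

The step has a -8.4 kcal/mol reaction energy in electronic energy between the minima at the two ends of the path at ωB97M-V/def2-TZVP//B3LYP-D3(BJ)/def2-SVP in the gas phase.

It also has a -15.4 kcal/mol reaction energy in electronic energy between the minima at the two ends of the path at B3LYP-D3(BJ)/def2-SVP in the gas phase.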